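Take the reaction as drawn and look at the groups: `CC[C:2]#[N+:3][CH2-:8].CS/[CH:9]=[CH:6]/C>>CC[C:2]1=[N:3][CH2:8][C@H:9](SC)[C@H:6]1C`. What sits on the reacting atoms? In `[CH2-:8][N+:3]#[C:2]CC`, C2 carries an ethyl group and is joined to N3, which bears the positive formal charge, and N3 holds C8, a methylene end with the negative formal charge. In `C/[CH:6]=[CH:9]/SC`, C9 and C6 are the two carbons of the double bond: C9 carries a methylsulfanyl group, C6 a methyl group. Which bonds must change? C2-C6 forms, C8-C9 forms, C2-N3 drops from a triple to a double bond, and C6-C9 drops to a single bond. Count the ring of the product and you get five atoms: C2, N3, C8, C9 and C6.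

The step drawn here, read from left to right, is a 1,3-dipolar cycloaddition of a nitrile ylide to an alkene.

The saddle point of this step and the minima on both sides were optimised at B3LYP-D3(BJ)/def2-SVP. Every other level you meet here is a single point on those geometries. The level is B3LYP-D3(BJ)/def2-SVP in the gas phase, the energies are given in electronic energy and a barrier is counted from the separated molecules, unless something else is named.

So what is open? How high is the barrier at the level of the geometries, how far does the number differ from level to level, and what is the reaction energy at each? Start with the level of the geometries, where you find a barrier of 6.4 kcal/mol at B3LYP-D3(BJ)/def2-SVP in the gas phase, in electronic energy, above the separated molecules. The step as a whole shows a -69.7 kcal/mol reaction energy at B3LYP-D3(BJ)/def2-SVP in the gas phase, in electronic energy, between the separate, relaxed molecules of the two sides.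

Now drop the dispersion term and keep the basis set. What do you have then? The calculation gives a barrier of 14.7 kcal/mol at B3LYP/def2-SVP//B3LYP-D3(BJ)/def2-SVP in the gas phase, in electronic energy, above the separated molecules. For the step as a whole you get a -60.2 kcal/mol reaction energy at B3LYP/def2-SVP//B3LYP-D3(BJ)/def2-SVP in the gas phase, in electronic energy, between the separate, relaxed molecules of the two sides. What is the dispersion term worth for the barrier? At B3LYP-D3(BJ)/def2-SVP, in electronic energy, the D3(BJ) dispersion term lowers the barrier, counted from the separated molecules, by 8.3 kcal/mol.

Next, change functional and basis set in one move and go to ωB97M-V/def2-TZVP. What stands there for the barrier? On those same geometries you get a barrier of 9.4 kcal/mol at ωB97M-V/def2-TZVP//B3LYP-D3(BJ)/def2-SVP in the gas phase, in electronic energy, above the separated molecules. For the two sides of the reaction, you now have a -76.5 kcal/mol reaction energy at ωB97M-V/def2-TZVP//B3LYP-D3(BJ)/def2-SVP in the gas phase, in electronic energy, between the separate, relaxed molecules of the two sides. And the shift against the level of the geometries? With B3LYP-D3(BJ)/def2-SVP as the reference, ωB97M-V/def2-TZVP//B3LYP-D3(BJ)/def2-SVP gives a barrier, counted from the separated molecules, that is 3.0 kcal/mol higher, in electronic energy in the gas phase.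

The remaining level is ωB97X-D/def2-TZVP. Ask it the same questions. For the barrier you find a barrier of 11.0 kcal/mol at ωB97X-D/def2-TZVP//B3LYP-D3(BJ)/def2-SVP in the gas phase, in electronic energy, above the separated molecules. The step as a whole comes with a -73.9 kcal/mol reaction energy at ωB97X-D/def2-TZVP//B3LYP-D3(BJ)/def2-SVP in the gas phase, in electronic energy, between the separate, relaxed molecules of the two sides. What is the shift this time? With B3LYP-D3(BJ)/def2-SVP as the reference, ωB97X-D/def2-TZVP//B3LYP-D3(BJ)/def2-SVP gives a barrier, counted from the separated molecules, that is 4.6 kcal/mol higher, in electronic energy in the gas phase.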